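The forecaster could see the structures and which bonds change; it could see no energy, no length and no charge of the calculation. The step as drawn is `N#CCCC(CCC#N)=[S:5].C[C:7](=[O:9])[O:3][OH:6]>>N#CCCC(CCC#N)=[S:5]=[O:6].C[C:7]([OH:9])=[O:3]`. The step drawn here, read from left to right, is an oxidation of a thiocarbonyl compound at sulfur to a sulfine (a thiocarbonyl oxide) by a peracid. Partner A is `N#CCCC(=[S:5])CCC#N`, which bears S5, and partner B is `C[C:7](=[O:9])[O:3][OH:6]`, which bears H6, O3, O6, C7 and O9. What can be read off the drawing? S5 is the sulfur of the thiocarbonyl group, and two cyanoethyl chains stand on its carbon. O6 carries H6 and is joined to O3. O3 is joined to C7, and C7 also bears the carbonyl oxygen O9. S5-O6 and H6-O9 form; O6-H6 and O6-O3 break.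

From this drawing alone, what could be said? The forecaster reasoned that S5 should attack O6 along the line of the weak O6-O3 bond. It reasoned that H6 should move to O9 in the same step. The forecaster reasoned that a strong sulfur-oxygen double bond would be gained at the expense of a weak peroxide bond. It judged the step strongly exothermic, and it concluded that the transition state should come early. It pictured O6-O3 as stretched at that point and H6 as still mostly on O6. It expected a long contact from H6 to O9. The forecaster argued that the free energy should carry an entropic penalty for bringing two molecules into a tight cyclic arrangement. It guessed one figure for the barrier and one length each for O6-O3 and H6-O9.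

What has to be known to test all this? The place to begin is the geometry of the saddle point, and the peroxide link is the bond to ask about. The path starts from an O6-O3 distance of 1.43 Å at the reactant end of the path, and the optimised saddle point has an O6-O3 distance of 1.84 Å at the transition state. The forecast of 1.88 Å for O6-O3 came out 0.04 Å too long, which counts as a hit. What of the contact that H6 is to make? The product end supplies an H6-O9 distance of 0.99 Å at the product end of the path, and the saddle point supplies an H6-O9 distance of 1.64 Å at the transition state. The forecast of 1.70 Å for H6-O9 came out 0.06 Å too long, which counts as a hit. The two remaining bonds need checking too. For the bond to sulfur the calculation has an S5-O6 distance of 1.52 Å at the product end of the path and an S5-O6 distance of 2.15 Å at the transition state. For the bond that H6 is to leave it has an O6-H6 distance of 1.00 Å at the reactant end of the path and an O6-H6 distance of 1.01 Å at the transition state.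

Distances alone leave a question open: how far has each bond come? That takes a second measure, and here the charges are IAO charges and the bond orders are of Wiberg's kind, in the IAO basis, at B3LYP-D3(BJ)/def2-SVP. O6-O3 has made 48% of its change in bond order at the transition state, and S5-O6 has made 38% of its change in bond order. H6-O9 has made 14% of its change in bond order, and O6-H6 has made 7% of its change in bond order. The four forming and breaking bonds have made 27% of their change in bond order on average. The blind forecast that the transition state would be early holds: the transition state is early. Along the path the bonds change in one stage, and along the path H6-O9 and O6-H6 change together. Around C7, the saddle point has an O3-C7 bond order of 1.30 at the transition state and a C7-O9 bond order of 1.60.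

Which way has charge moved by then? Partner A has given up 0.42 e of charge at the transition state, and partner B has taken up 0.42 e of charge at the transition state. On sulfur the path starts with S5 with a charge of -0.05 e at the reactant end of the path and arrives at S5 with a charge of 0.24 e at the transition state. The orbitals of the separate partners remain to be asked about. The gap from the HOMO of partner A to the LUMO of partner B at B3LYP-D3(BJ)/def2-SVP, 6.4 eV, is larger than the gap from the HOMO of partner B to the LUMO of partner A at B3LYP-D3(BJ)/def2-SVP, 5.0 eV.

What does the step cost, and what does it release? For the energies, energies are given in free energy (low modes after Grimme, 1 atm) at ωB97M-V/def2-TZVP//B3LYP-D3(BJ)/def2-SVP in the gas phase and a barrier is counted from the separated molecules, unless something else is named. The overall balance comes out as a reaction energy of -48.6 kcal/mol between the separate, relaxed molecules of the two sides, in free energy (low modes after Grimme, 1 atm) at ωB97M-V/def2-TZVP//B3LYP-D3(BJ)/def2-SVP in the gas phase. Which partner pays at the saddle point? The electronic distortion energy of partner B at B3LYP-D3(BJ)/def2-SVP in the gas phase, 26.2 kcal/mol, is larger than that of partner A, 0.5 kcal/mol. Against that stands an electronic interaction energy of -21.1 kcal/mol between the two distorted partners at the transition state at B3LYP-D3(BJ)/def2-SVP in the gas phase. How high, then, is the climb? The calculation offers a barrier of 5.7 kcal/mol above the separated molecules, in electronic energy at B3LYP-D3(BJ)/def2-SVP in the gas phase. The climb in free energy comes out as a barrier of 29.6 kcal/mol above the separated molecules, in free energy (low modes after Grimme, 1 atm) at ωB97M-V/def2-TZVP//B3LYP-D3(BJ)/def2-SVP in the gas phase. The blind forecast of 20.0 kcal/mol for the barrier in free energy (low modes after Grimme, 1 atm) above the separated molecules at ωB97M-V/def2-TZVP//B3LYP-D3(BJ)/def2-SVP in the gas phase came out 9.6 kcal/mol too low.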